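`FC(F)(F)[C:6]#[N+:3][S-:9].CO[C@@H](C)[CH:2]=[O:4]`

Two bonds have to be made, C6-O4 and S9-C2, and both can be read off the reaction as drawn: `FC(F)(F)[C:6]#[N+:3][S-:9].CO[C@@H](C)[CH:2]=[O:4]>>CO[C@@H](C)[C@H:2]1[S:9][N:3]=[C:6](C(F)(F)F)[O:4]1`. The step drawn here, read from left to right, is a 1,3-dipolar cycloaddition of a nitrile sulfide to a carbonyl group. On the left stands the nitrile sulfide `FC(F)(F)[C:6]#[N+:3][S-:9]`, a chain of three atoms, C6, N3 and S9, with a triple bond from C6 to N3, a formal positive charge on N3 and a formal negative charge on S9. C6 carries a trifluoromethyl group. Its partner `CO[C@@H](C)[CH:2]=[O:4]` is an aldehyde: C2 holds a hydrogen, a double bond to O4 and a neighbouring carbon that bears a methoxy group and a methyl group and is drawn with a defined configuration. On the right stands one molecule, `CO[C@@H](C)[C@@H:2]1[O:4][C:6](C(F)(F)F)=[N:3][S:9]1`, with a five-membered ring of C2, S9, N3, C6 and O4. No drawn bond is gone outright: O4-C2 drops to a single bond, and C6-N3, triple on the left, is drawn double on the right. The product carries no formal charges. C2 now has four different neighbours, a hydrogen, S9, O4 and the side chain, and is drawn as a stereocentre of its own. Reaction energies are differences between the separate, relaxed molecules of the two sides; electronic energies in the gas phase are used throughout; both levels are run on one set of geometries, from B3LYP-D3(BJ)/def2-SVP. For this step the calculation gives a reaction energy of -34.8 kcal/mol at B3LYP/def2-SVP and of -41.4 kcal/mol at B3LYP-D3(BJ)/def2-SVP; the shift is -6.6 kcal/mol. Over 63 counted steps of this class, shifts run from -9.4 kcal/mol to -5.6 kcal/mol in eight cases of ten, with a median of -7.3 kcal/mol; this step, one of those counted, lies inside that span. Given a further step of the class, the estimate of the reaction energy at B3LYP-D3(BJ)/def2-SVP is the value at B3LYP/def2-SVP less 7.3 kcal/mol; the margin is 2.1 kcal/mol, that span's farthest reach from its median; that margin is on the change of level alone. Applied to this step, the rule turns -34.8 kcal/mol into -42.1 kcal/mol (less 7.3 kcal/mol); at B3LYP-D3(BJ)/def2-SVP the calculation gives -41.4 kcal/mol, 0.7 kcal/mol away, inside the margin. With the geometries unchanged, a better level, ωB97M-V/def2-TZVP, gives this step a reaction energy of -50.7 kcal/mol.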